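Two bonds concern you in `C/[C:8]([CH3:1])=[CH:4]/[CH:7]=[CH:5]\C=C\C(F)(F)F>>C[C:8](=[CH2:1])/[CH:4]=[CH:7]\[CH2:5]/C=C/C(F)(F)F`: H1-C1 has to break and H1-C5 has to form. What does that ask of the carbons between them? Read along the chain. C1 is a methyl carbon on C8. C8-C4 and C7-C5 are drawn double in the reactant, and C4-C7 is drawn single. C5 carries the chain that ends in the trifluoromethyl group. On the product side, C1-C8 rises to a double bond, C4-C7 rises to a double bond, C8-C4 drops to a single bond and C7-C5 drops to a single bond. C5 ends up bonded to two hydrogens.

As drawn, from left to right, this step is a [1,5]-sigmatropic hydrogen shift.

Now, what do you want to know about this step? How high is the barrier? From which point do you count it? How far does the number move when the level changes, and when a solvent model is added? And where does the step end, compared with where it began?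

First, fix the convention. The level is ωB97M-V/def2-TZVP//B3LYP-D3(BJ)/def2-SVP in the gas phase and the energies are given in electronic energy, unless something else is named; a barrier is counted from the reactant at its lowest located minimum.

For this saddle point, the calculation gives a 43.5 kcal/mol barrier in electronic energy above the reactant at its lowest located minimum at ωB97M-V/def2-TZVP//B3LYP-D3(BJ)/def2-SVP in the gas phase.

Where does that count start? You have one molecule here, and still there are two minima to count from. The same saddle point also carries a 38.7 kcal/mol barrier in electronic energy above the minimum at the reactant end of the path at ωB97M-V/def2-TZVP//B3LYP-D3(BJ)/def2-SVP in the gas phase.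

Next, keep the geometries and change the functional. What happens to the number? The barrier in electronic energy above the reactant at its lowest located minimum in the gas phase, always with the saddle point and the minima on both sides as optimised at B3LYP-D3(BJ)/def2-SVP, comes to 41.8 kcal/mol at B3LYP-D3(BJ)/def2-SVP, 44.2 kcal/mol at M06-2X/def2-TZVP, 43.8 kcal/mol at ωB97X-D/def2-TZVP and 43.5 kcal/mol at ωB97M-V/def2-TZVP.

Take the geometry's own level as your reference. In electronic energy in the gas phase, the change from B3LYP-D3(BJ)/def2-SVP to M06-2X/def2-TZVP//B3LYP-D3(BJ)/def2-SVP raises the barrier, counted from the reactant at its lowest located minimum, by 2.4 kcal/mol. For the second comparison, in electronic energy in the gas phase, the change from B3LYP-D3(BJ)/def2-SVP to ωB97X-D/def2-TZVP//B3LYP-D3(BJ)/def2-SVP raises the barrier, counted from the reactant at its lowest located minimum, by 2.0 kcal/mol.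

And if you surround the molecule with a continuum? There are two solvents to look at, each treated with two models. Take the first case: going from the gas phase to a conductor-like polarizable continuum model of toluene at B3LYP-D3(BJ)/def2-SVP, in electronic energy, moves the barrier, counted from the reactant at its lowest located minimum, by 0.5 kcal/mol, which counts as about the same. The same solvent in its second model comes next: going from the gas phase to the SMD (solvation model based on density) continuum model of toluene at B3LYP-D3(BJ)/def2-SVP, in electronic energy, moves the barrier, counted from the reactant at its lowest located minimum, by 0.7 kcal/mol, which counts as about the same. Then you turn to the other solvent: going from the gas phase to a conductor-like polarizable continuum model of acetonitrile at B3LYP-D3(BJ)/def2-SVP, in electronic energy, moves the barrier, counted from the reactant at its lowest located minimum, by 0.9 kcal/mol, which counts as about the same. The final case is this one: going from the gas phase to the SMD (solvation model based on density) continuum model of acetonitrile at B3LYP-D3(BJ)/def2-SVP, in electronic energy, raises the barrier, counted from the reactant at its lowest located minimum, by 1.2 kcal/mol.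

Where does the step lead?

The step ends with a reaction energy of 1.9 kcal/mol in electronic energy between the minima at the two ends of the path at ωB97M-V/def2-TZVP//B3LYP-D3(BJ)/def2-SVP in the gas phase.

The geometry's own level has a reaction energy of 5.4 kcal/mol in electronic energy between the minima at the two ends of the path at B3LYP-D3(BJ)/def2-SVP in the gas phase.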